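Read as drawn, the reaction is `CC(C)(C)/[CH:8]=[CH:9]/[CH2:4][B:2](C)C>>CC(C)(C)[C@@H:8]([B:2](C)C)[CH:9]=[CH2:4]`. The groups on and next to the reacting atoms can be taken straight from these structures. In the reactant, the boron atom B2 carries two methyl groups and the methylene carbon C4, and it has no other neighbours. C4 bears two hydrogens and is joined to C9. C9 and C8 share the double bond, each with one hydrogen, and the tert-butyl group sits on C8, at the other end of the three-carbon chain from boron. The double bond is drawn trans, with the tert-butyl group and C4 on opposite sides of it. Neither species carries a formal charge.

As drawn, from left to right, this step is a 1,3-borotropic shift of an allylboron compound.

The three carbons C4, C9 and C8 make up the allyl unit, and B2 changes its point of attachment along that unit. In the same step, the new bond B2-C8 forms and B2-C4 breaks. C4-C9 rises to a double bond, and C9-C8 drops to a single bond. The product is an isomer of the reactant, `C=C[C@H](B(C)C)C(C)(C)C`.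

In the product, the dimethylboryl group stands on C8, directly beside the tert-butyl group. C8 now holds four different substituents: a hydrogen, the tert-butyl group, the boron atom and the vinyl group made up of C9 and C4. It is therefore a stereocentre, drawn with one defined configuration, and the reactant has no such centre. C4 has become a terminal methylene carbon, bearing two hydrogens and joined to C9 alone. C9 keeps its one hydrogen and remains the middle atom of the chain.

Boron has three carbon neighbours on each side of the reaction, and one of the three is exchanged. The two methyl groups stay on B2 and the tert-butyl group stays on C8. No bond to hydrogen is among those that change. Boron thus starts on an unbranched methylene carbon and ends on a carbon that is joined directly to the quaternary carbon of the tert-butyl group.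

Counted from the minimum at the reactant end of the path, the energies are electronic, at B3LYP-D3(BJ)/def2-SVP in the gas phase; how far a bond has come is measured by the share made of its change in Wiberg bond order from end to end of the path. This step's barrier is 15.8 kcal/mol and its reaction energy +4.6 kcal/mol. The saddle point in numbers: B2-C8 1.75 Å (bond order 0.67) and B2-C4 1.95 Å (bond order 0.50). At the saddle point the two forming and breaking bonds have come 59% of their way on the mean; its class, 135 steps computed alike, has a median of 54%, with eight of ten from 49% to 59%: this step lies at the upper edge of that span, within a point of its end. Of these steps the half with a reaction energy of +4.5 kcal/mol or under has its saddle points at a median of 52%, the other half at 54%: 2 points apart, the less uphill half the less far along, but step by step the tie is weak (a correlation of +0.49 between reaction energy and progress; under +0.50): in this class the two halves do not part clearly; this step is of the more uphill half. Its class beside two others computed alike, in the order of their median reaction energies; each gives that median and the median of how far the bonds have come at the saddle points: a hydride shift from boron to carbon in the Lewis adduct of a borane and a carbonyl compound, 180 steps: -37.6 kcal/mol, 11%; a loss of carbon dioxide from a beta-lactone ([2+2] cycloreversion to an alkene), 170 steps: -14.9 kcal/mol, 59%; this step's class, 135 steps: +4.5 kcal/mol, 54%. Within 5 points of the median of this step's class: there lie eight of ten or more of its steps, and so much a next step of the class has to allow for.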